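The step under discussion is `C=[CH:5][C:9](C)(O)[NH:1][CH:2]=[O:6]>>[O+:6]#[C-:2].[H]/[N:1]=[C:9](\C)O.C=[CH2:5]`: one molecule, `C=[CH:5][C:9](C)(O)[NH:1][CH:2]=[O:6]`, gives three. For the convention of the answer, energies are given in electronic energy at B3LYP-D3/TZVP in the gas phase, unless something else is named, and a barrier is counted from the reactant as the data set optimised it on its own. The energies are the RGD1 data set's own, at B3LYP-D3/TZVP; the set assigned the saddle point to this reaction with a trained classifier and reports no path followed from it at a DFT level; bond orders and charges are ours, at B3LYP-D3(BJ)/def2-SVP on the data set's geometries. How high is the barrier, and how do C2-H2 and C5-H2 stand against each other at the transition state?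

The solution begins with the drawn structures. In the reactant, C9 carries a methyl group, a hydroxyl group, the vinyl carbon C5 and the nitrogen N1. N1 in turn carries the formyl carbon C2, which holds H2 and O6. On the product side, C2 and O6 are left alone as carbon monoxide, C5 bears the former H2 in ethene, and C9 is drawn with a double bond to N1. Four bonds therefore change as drawn. C5-H2 forms. C2-H2 breaks, C9-C5 breaks and N1-C2 breaks. The atoms N1, C2, H2, C5 and C9 make up a ring of five at the saddle point.

What does this ring look like at the saddle point? The geometry shows lengths of 1.20 Å for C5-H2 and 1.64 Å for C2-H2 and 2.02 Å for C9-C5 and 1.62 Å for N1-C2 at the transition state. Where does the hydrogen sit between its two carbons? The calculation finds that C5-H2 at the transition state, 1.20 Å, is shorter than C2-H2, 1.64 Å.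

How far has each bond come? Here the charges are IAO charges and the bond orders are of Wiberg's kind, in the IAO basis, at B3LYP-D3(BJ)/def2-SVP on the data set's geometries. For the hydrogen's two bonds the calculation gives that C5-H2 stands at 66% of its change in bond order at the transition state, and C2-H2 stands at 69% of its change in bond order. The comparison asked for is then this: at the transition state, C2-H2 and C5-H2 are about equally far along. For the two bonds of the skeleton, C9-C5 stands at 56% of its change in bond order at the transition state, and N1-C2 stands at 35% of its change in bond order. Against the bond from nitrogen to the formyl carbon, at the transition state, C2-H2 is further along than N1-C2, and at the transition state, C5-H2 is further along than N1-C2. What of the two bonds that gain order? The calculation gives a bond order of 1.26 for C9-N1 at the transition state and a bond order of 2.07 for C2-O6.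

What kind of transition state is this as a whole? On average, the four forming and breaking bonds have made 57% of their change in bond order on average, and this is a central transition state. The calculation also gives a synchronicity of 0.87 at the transition state.

How high is the climb? The calculation gives an 80.5 kcal/mol barrier in electronic energy at B3LYP-D3/TZVP in the gas phase (above the reactant as the data set optimised it on its own). How do the two sides compare in energy? The calculation gives a reaction energy of 23.9 kcal/mol in electronic energy at B3LYP-D3/TZVP in the gas phase (between the molecules of the two sides, each as the data set optimised it on its own). For the back reaction it gives a reverse barrier of 56.5 kcal/mol in electronic energy at B3LYP-D3/TZVP in the gas phase (above the separate products, each as the data set optimised it on its own).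

Answer: a barrier of 80.5 kcal/mol in electronic energy at B3LYP-D3/TZVP in the gas phase (above the reactant as the data set optimised it on its own); C2-H2 and C5-H2 equally far along at the transition state.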